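The bonds that have to be made and broken are named by the atom labels in the reaction as drawn: `C/[N+:8]([CH2-:9])=[CH:4]\C#N.C1CC1[C:1]#[CH:3]>>C[N:8]1[CH2:9][CH:3]=[C:1](C2CC2)[C@@H:4]1C#N`. The step drawn here, read from left to right, is a 1,3-dipolar cycloaddition of an azomethine ylide to an alkyne.

Two bonds have to be made, C4-C1 and C9-C3, and no bond breaks outright. C1-C3 starts as a triple bond and drops to a double bond, and N8-C4 drops from a double bond to a single bond. The ylide `[CH2-:9]/[N+:8](C)=[CH:4]/C#N` brings three atoms to the job: C9, N8 and C4. C9 is a methylene end with two hydrogens and the formal negative charge. N8 is the middle atom, with the formal positive charge, a methyl group and a double bond to C4. C4 carries one hydrogen and a cyano group, so both ends of the ylide have a hydrogen on them, but only C4 has a substituent. The alkyne `[CH:3]#[C:1]C1CC1` brings two atoms. C1 is the internal carbon and carries a cyclopropyl group, while C3 is the terminal carbon and carries one hydrogen. The pairing in the drawing is C4 with C1 and C9 with C3, so the substituted end of the ylide meets the substituted end of the alkyne.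

The product `C[N:8]1[CH2:9][CH:3]=[C:1](C2CC2)[C@@H:4]1C#N` has a new five-membered ring made of N8, C9, C3, C1 and C4, and it carries no formal charges. C1 bears the cyclopropyl group on the ring double bond, C3 keeps its hydrogen, and C9 is now a ring methylene. C4 bears its hydrogen and cyano group and is a stereocentre as drawn.

Electronic energies in the gas phase, barriers from the complex of the two partners; both levels on geometries from B3LYP-D3(BJ)/def2-SVP. The barriers here count from the complex to which the two molecules first bind: at B3LYP-D3(BJ)/def2-SVP it lies 7.2 kcal/mol below them, and from them the barrier would read -0.4 kcal/mol, a negative number. The depth of the complex is no sharp number here: in a double-zeta basis close partners borrow each other's basis functions, and that lowers both the complex and the transition state by a few kcal/mol against the separated molecules. This step's barrier reads 6.8 kcal/mol at B3LYP-D3(BJ)/def2-SVP and 8.2 kcal/mol at B3LYP-D3(BJ)/def2-TZVP, a move by +1.4 kcal/mol. Among the 137 steps of its class computed alike the median move is +0.9 kcal/mol; between +0.2 kcal/mol and +1.4 kcal/mol lie eight of ten: this step lies at the upper edge of that span. What to allow for on a next step of this class computed alike: 0.7 kcal/mol around the barrier at B3LYP-D3(BJ)/def2-SVP with the class's median added, as in eight of ten or more of these steps. For this step too the sum came within the allowance: 7.7 kcal/mol, 0.5 kcal/mol from its barrier at B3LYP-D3(BJ)/def2-TZVP; without the median added the miss is 1.4 kcal/mol; this step is one of the 137 steps counted.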